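`CC(C)[C:1](C)=[C:5]=O.CC(C)[CH:6]=[O:3]>>CC(C)[C@:1]1(C)[C:5](=O)[O:3][C@@H:6]1C(C)C`

`CC(C)[C:1](C)=[C:5]=O.C[CH:6]=[O:3]>>CC(C)[C@@:1]1(C)[C:5](=O)[O:3][C@H:6]1C`

As drawn, from left to right, either reaction is a [2+2] cycloaddition of a ketene with a carbonyl compound to a beta-lactone.

The isopropyl member and the methyl member start from the same ketene. Its C1 carries a methyl group and an isopropyl group and is double-bonded to the central carbon C5, and C5 is double-bonded in turn to the ketene oxygen, which carries no label. The partner in each case is an aldehyde, with C6 as the carbonyl carbon and O3 as the carbonyl oxygen, and C6 has its aldehyde hydrogen. The bond changes are the same in both members: C1-C6 forms, C5-O3 forms, C1-C5 drops to a single bond and C6-O3 drops to a single bond. The one group that differs sits on the aldehyde, directly on C6, an atom that takes on a new bond: it is an isopropyl group in the isopropyl member and a methyl group in the methyl member. Each product holds a four-membered ring of three carbons and one oxygen. In that ring C5 is the lactone carbonyl carbon, still double-bonded to the ketene oxygen, C1 keeps its methyl and isopropyl groups, and C6 keeps its hydrogen and the group that differs.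

A gap is called only where it is larger than 1.0 kcal/mol; the zero of both barriers is the separated molecules; the energies at both levels rest on the geometries optimised at B3LYP-D3(BJ)/def2-SVP; the numbers compared are electronic energies in the gas phase.

The barriers at M06-2X/def2-TZVP are 28.6 kcal/mol for the isopropyl member and 26.6 kcal/mol for the methyl member: the two lie 2.0 kcal/mol apart, and the methyl member has the lower barrier.

For the isopropyl member the barrier at ωB97M-V/def2-TZVP is 27.2 kcal/mol, for the methyl member it is 26.0 kcal/mol: the two lie 1.2 kcal/mol apart, and the methyl member has the lower barrier.

With the change of level the isopropyl member's barrier moves by -1.4 kcal/mol and the methyl member's by -0.6 kcal/mol; the gap, the methyl member's barrier less the isopropyl member's, goes from -2.0 kcal/mol to -1.2 kcal/mol: a move of 0.8 kcal/mol.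

Taking the counted pairs of the class together, 461 pairs of 357 reactions, the same change of level moves a barrier by 1.0 kcal/mol in the median and a pair's gap by 0.2 kcal/mol, sizes without sign; eight of ten gaps move by 0.6 kcal/mol or less; counted over the 335 pairs whose gap is called at M06-2X/def2-TZVP: the same order at ωB97M-V/def2-TZVP in 322, the other order in none, too close to call in 13; the count takes in this pair too.

When a further pair of the class is taken up, the gap at M06-2X/def2-TZVP carries over to ωB97M-V/def2-TZVP as it is, within 0.6 kcal/mol in eight cases of ten; against a gap's 0.2 kcal/mol, a barrier's own median move is 1.0 kcal/mol: twice as much or more; these numbers leave aside how near either level comes to the truth.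

Worked on this pair: a move of 0.8 kcal/mol, beyond the allowance of 0.6 kcal/mol; the methyl member has the lower barrier at M06-2X/def2-TZVP and at ωB97M-V/def2-TZVP alike: the order holds.

How often such an estimate holds was counted on some computed cases of the class; for further cases it may hold less often.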